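Starting from `O=C1CC[N+:3](=[CH2:6])[N-:7]1` and `C[N:4]=[CH2:9]`, which bonds does each way of adding these two molecules make, how high is each barrier, and what goes with the barrier?

All four paths start from these same two molecules. The dipole is a ring of five atoms: N3 carries the positive formal charge and is double-bonded to the methylene carbon C6, which stands outside the ring, while N7 carries the negative formal charge and stands next to the carbonyl group. The imine has a double bond between C9 and N4, and the methyl group sits on N4. On every path the two ends of the dipole, C6 and N7, meet the two imine atoms, two new bonds form, and a new ring of five atoms closes. C6-N3 drops to a single bond, and C9-N4 drops to a single bond.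

The paths part over which atom meets which. In `O=C1CC[N+:3](=[CH2:6])[N-:7]1.C[N:4]=[CH2:9]>>C[N:4]1[N:7]2C(=O)CC[N:3]2[CH2:6][CH2:9]1`, C9 joins C6 and N4 joins N7: C6-C9 and N7-N4 form, and the product `C[N:4]1[CH2:9][CH2:6][N:3]2CCC(=O)[N:7]12` has N4, N7 and N3 bonded in a row. In `O=C1CC[N+:3](=[CH2:6])[N-:7]1.C[N:4]=[CH2:9]>>C[N:4]1[CH2:6][N:3]2CCC(=O)[N:7]2[CH2:9]1`, C9 joins N7 and N4 joins C6: C6-N4 and N7-C9 form, and the product `C[N:4]1[CH2:6][N:3]2CCC(=O)[N:7]2[CH2:9]1` has N4 bonded to both C6 and C9. Each of these two pairings comes in two shapes. In the exo transition state the methyl group on N4 points away from the dipole's middle atom, N3, and in the endo transition state it points to the side of N3. That gives four paths: the exo carbon to dipole carbon path, the endo carbon to dipole carbon path, the exo carbon to dipole nitrogen path and the endo carbon to dipole nitrogen path.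

For the endo carbon to dipole carbon path and for the exo carbon to dipole carbon path alike: this way round is one of two ways in which these two partners could add; calculation alone does not settle which way such partners take in an experiment.

How far has each new bond come at each transition state? How high is each barrier? What goes with the barrier?

Charges are IAO charges and bond orders are Wiberg bond orders in the IAO basis, at B3LYP-D3(BJ)/def2-SVP. Start with the carbon to dipole carbon pair: C6-C9 has made 53% of its change in bond order at the transition state of the exo carbon to dipole carbon path, and N7-N4 has made 27% of its change in bond order. The endo structure has these two bonds too: C6-C9 has made 57% of its change in bond order at the transition state of the endo carbon to dipole carbon path, and N7-N4 has made 25% of its change in bond order. Turning to the carbon to dipole nitrogen pair, C6-N4 has made 45% of its change in bond order at the transition state of the exo carbon to dipole nitrogen path, and N7-C9 has made 35% of its change in bond order. In the endo structure of that pair, C6-N4 has made 43% of its change in bond order at the transition state of the endo carbon to dipole nitrogen path, and N7-C9 has made 26% of its change in bond order.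

Now the heights of these four transition states. The setting, unless another is named: electronic energy, ωB97M-V/def2-TZVP//B3LYP-D3(BJ)/def2-SVP, the gas phase; a barrier is measured from the separated molecules. In rising order of the barrier in electronic energy above the separated molecules at ωB97M-V/def2-TZVP//B3LYP-D3(BJ)/def2-SVP in the gas phase: the endo carbon to dipole nitrogen path, 7.2 kcal/mol; the exo carbon to dipole nitrogen path, 9.6 kcal/mol; the exo carbon to dipole carbon path, 15.3 kcal/mol; the endo carbon to dipole carbon path, 22.0 kcal/mol. Within the carbon to dipole nitrogen pair, the endo carbon to dipole nitrogen path is favoured over the exo carbon to dipole nitrogen path, of the paths computed, and the barrier in electronic energy above the separated molecules at ωB97M-V/def2-TZVP//B3LYP-D3(BJ)/def2-SVP in the gas phase of the exo carbon to dipole nitrogen path lies 2.4 kcal/mol above that of the endo carbon to dipole nitrogen path. The same reference serves for the other pair: the barrier in electronic energy above the separated molecules at ωB97M-V/def2-TZVP//B3LYP-D3(BJ)/def2-SVP in the gas phase of the exo carbon to dipole carbon path lies 8.1 kcal/mol above that of the endo carbon to dipole nitrogen path, and the barrier in electronic energy above the separated molecules at ωB97M-V/def2-TZVP//B3LYP-D3(BJ)/def2-SVP in the gas phase of the endo carbon to dipole carbon path lies 14.8 kcal/mol above that of the endo carbon to dipole nitrogen path.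

What sets these transition states apart? Which new bond has come further? C6-C9 is further along than N7-N4 at the transition state of the exo carbon to dipole carbon path, and C6-C9 is further along than N7-N4 at the transition state of the endo carbon to dipole carbon path. In the calculation, C6-N4 is further along than N7-C9 at the transition state of the endo carbon to dipole nitrogen path.

Where along its path does each transition state stand? The transition state of the exo carbon to dipole carbon path is central, and the transition state of the endo carbon to dipole carbon path is central. For the other pair, the transition state of the exo carbon to dipole nitrogen path is central, and the transition state of the endo carbon to dipole nitrogen path is early.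

How is charge placed on the two ends of the dipole at these structures? In rising order of the charge on C6 at the transition state: the exo carbon to dipole carbon path, -0.17 e, and the endo carbon to dipole carbon path, -0.15 e, about the same; the endo carbon to dipole nitrogen path, -0.09 e, and the exo carbon to dipole nitrogen path, -0.09 e, about the same. At N7, the other end of the dipole, the transition states show a charge of -0.26 e on N7 at the transition state of the exo carbon to dipole carbon path and a charge of -0.26 e on N7 at the transition state of the endo carbon to dipole carbon path. The dipole nitrogen pair comes to a charge of -0.32 e on N7 at the transition state of the exo carbon to dipole nitrogen path and a charge of -0.34 e on N7 at the transition state of the endo carbon to dipole nitrogen path.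

Each pair leads to its own product, and the reaction energies come next: in rising order of the reaction energy in electronic energy between the separate, relaxed molecules of the two sides at ωB97M-V/def2-TZVP//B3LYP-D3(BJ)/def2-SVP in the gas phase: the endo carbon to dipole nitrogen path, -36.5 kcal/mol, and the exo carbon to dipole nitrogen path, -36.5 kcal/mol, about the same; the exo carbon to dipole carbon path, -19.2 kcal/mol, and the endo carbon to dipole carbon path, -19.1 kcal/mol, about the same.

Does the reaction energy go along with the barrier here?

Among the four paths, in every pair that differs in both, the lower barrier in electronic energy above the separated molecules at ωB97M-V/def2-TZVP//B3LYP-D3(BJ)/def2-SVP in the gas phase goes with the lower reaction energy between the separate, relaxed molecules of the two sides; in two further pairs the barrier differs though the reaction energy does not.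

Does the charge on C6 at the transition state go along with the barrier?

Among the four paths, in every pair that differs in both, the lower barrier in electronic energy above the separated molecules at ωB97M-V/def2-TZVP//B3LYP-D3(BJ)/def2-SVP in the gas phase goes with the less negative charge on C6 at the transition state; in two further pairs the barrier differs though that charge does not.

And the charge on N7 at the transition state?

Among the four paths, in every pair that differs in both, the lower barrier in electronic energy above the separated molecules at ωB97M-V/def2-TZVP//B3LYP-D3(BJ)/def2-SVP in the gas phase goes with the more negative charge on N7 at the transition state; in two further pairs the barrier differs though that charge does not.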